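`C[Si](C)(C)c1cn[c:2]([N:5]=[N+:8]=[N-:6])[n:9]c1>>C[Si](C)(C)c1cn[c:2]2[n:5][n:8][n:6][n:9]2c1`

`c1ccc(-c2cn[c:2]([N:5]=[N+:8]=[N-:6])[n:9]c2)cc1>>c1ccc(-c2cn[c:2]3[n:5][n:8][n:6][n:9]3c2)cc1`

Taken from left to right as drawn, each of the two reactions is an azide-tetrazole ring closure.

One group separates the two structures: the trimethylsilyl member carries a trimethylsilyl group where the phenyl member carries a phenyl ring. The left-hand side of each reaction is a pyrimidine ring with an azide chain on C2. That chain is three nitrogens in a row: N5 is bonded to C2, N8 stands in the middle and N6 is the free end. N9 is the ring nitrogen beside C2.

The right-hand side of each reaction is a fused bicycle, in which a five-membered ring shares an edge with the six-membered ring. The atoms of the new ring are C2, N5, N8, N6 and N9. The new bond is N9-N6, which ties the end of the chain to the ring nitrogen. None of the bonds drawn on the left is gone. C2-N5, a single bond on the left, gains double-bond character on the right. The plus charge on N8 and the minus charge on N6 are drawn on the left-hand side and are gone from the right-hand side.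

In both members, and on both sides of each reaction, the changed group stands on the ring carbon opposite C2. The trimethylsilyl group is joined to that carbon through silicon, the phenyl group through one of its ring carbons. One further ring carbon lies between that position and N9; a ring carbon and the second ring nitrogen lie between it and C2. The group is therefore further off, on neither a reacting atom nor the neighbour of one.

Two reaction energies within 1.0 kcal/mol of each other are too close to call; otherwise the more negative one is named as the lower; what is compared throughout is the electronic reaction energy in the gas phase; the same structures, those optimised at B3LYP-D3(BJ)/def2-SVP, are used at both levels; one definition serves both members: right-hand side less left-hand side, taken between the reactant and the product, each at its lowest located minimum.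

The reaction energies at B3LYP-D3(BJ)/def2-SVP are 4.6 kcal/mol (the trimethylsilyl member) and 6.1 kcal/mol (the phenyl member); the trimethylsilyl member's reaction energy is the lower of the two, by 1.5 kcal/mol.

The trimethylsilyl member's reaction energy at B3LYP-D3(BJ)/def2-TZVP amounts to 4.7 kcal/mol, the phenyl member's to 6.0 kcal/mol; the two differ by 1.3 kcal/mol, with the trimethylsilyl member the lower.

The phenyl member's reaction energy less the trimethylsilyl member's equals the energy of an exchange on paper, in which the phenyl member's reaction runs forwards and the trimethylsilyl member's backwards.

The shifts from B3LYP-D3(BJ)/def2-SVP to B3LYP-D3(BJ)/def2-TZVP are +0.1 kcal/mol (the trimethylsilyl member) and -0.1 kcal/mol (the phenyl member); the difference reads +1.5 kcal/mol at B3LYP-D3(BJ)/def2-SVP and +1.3 kcal/mol at B3LYP-D3(BJ)/def2-TZVP and so changes by 0.2 kcal/mol.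

The count for this class covers 447 pairs built from 391 reactions: a reaction energy shifts by 0.1 kcal/mol in the median, a difference by 0.1 kcal/mol (sizes only); eight in ten differences change by 0.3 kcal/mol at most; for the 162 pairs that can be ranked at B3LYP-D3(BJ)/def2-SVP, the ranking at B3LYP-D3(BJ)/def2-TZVP is the same in 153, reversed in none and too close to call in 9; this pair is one of the pairs counted for the class.

If a pair is a new one of this class, estimate the difference at B3LYP-D3(BJ)/def2-TZVP by the one at B3LYP-D3(BJ)/def2-SVP; eight times out of ten the two lie within 0.3 kcal/mol; in 153 of the 162 ranked pairs the lower member stays the same; for a single reaction energy the median shift, 0.1 kcal/mol, is not above the 0.1 kcal/mol by which a difference changes; whether either level is right in itself, these counts do not say.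

This pair's own difference changes by 0.2 kcal/mol between the two settings, within the rule's 0.3 kcal/mol; at B3LYP-D3(BJ)/def2-SVP as at B3LYP-D3(BJ)/def2-TZVP, the lower reaction energy belongs to the trimethylsilyl member.

How often such an estimate holds was counted on some computed cases of the class; for further cases it may hold less often.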